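Let us start with what is on the board: `F/[CH:3]=[CH:2]/[CH:7]=[CH2:1]` and `COc1ccccc1[CH:4]=[O:8]`. In the first molecule a fluorine sits on C3, C2 and C7 stand in the middle of the chain, and C1 is a plain methylene end. In the second, C4 carries a hydrogen and the aryl ring, O8 is double-bonded to C4, and the methoxy group stands on the ring carbon right next to the one bearing C4. The chain has two different ends and the carbonyl bond has two different ends, so they can be joined in two ways.

One way, drawn here for the exo ortho path, is `F/[CH:3]=[CH:2]/[CH:7]=[CH2:1].COc1ccccc1[CH:4]=[O:8]>>COc1ccccc1[C@@H:4]1[C@@H:3](F)[CH:2]=[CH:7][CH2:1][O:8]1`: C3-C4 and C1-O8 form, and these are the ortho paths. The other way, drawn for the endo meta path, is `F/[CH:3]=[CH:2]/[CH:7]=[CH2:1].COc1ccccc1[CH:4]=[O:8]>>COc1ccccc1[C@@H:4]1[CH2:1][CH:7]=[CH:2][C@H:3](F)[O:8]1`: C1-C4 and C3-O8 form, and these are the meta paths. Each pairing goes by two names, endo and exo, with the same bonds made. That gives four paths from the same two molecules. On each of them two bonds form, and the reacting atoms make a ring of six atoms at the transition state. In every drawn product C2-C7 rises to a double bond, and C1-C7, C2-C3 and C4-O8 drop to single bonds. In the meta products C3 ends up holding both the fluorine and O8. In the ortho products C3 holds the fluorine and is bonded to C4, which holds the aryl ring.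

What would we say from these drawings alone? The forecaster reasoned that the lone pairs of the fluorine would enlarge the nucleophilic character of C1. It reasoned that the inductive pull of the fluorine would make C3 a poor nucleophile. The forecaster expected that C4 would be the electrophilic end of the carbonyl bond and O8 the donor end. The forecaster judged that pairing C1 with C4 and C3 with O8 would be the best match, and that both ortho paths would lie higher. The forecaster thought that the aryl ring and its methoxy group would make attractive contacts in the endo arrangement, and that endo would lie below exo within each pair. The forecaster expected that the gap between meta and ortho would be the larger split.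

What follows is electronic energy at ωB97M-V/def2-TZVP on geometries from B3LYP-D3(BJ)/def2-SVP in the gas phase, with each barrier counted from the separated molecules, wherever nothing else is named. Concerning the order of the four paths, the blind forecast that the barriers would rise in the order the endo meta path, the exo meta path, the endo ortho path and the exo ortho path holds: in rising order of the barrier in electronic energy above the separated molecules at ωB97M-V/def2-TZVP//B3LYP-D3(BJ)/def2-SVP in the gas phase: the endo meta path, 20.8 kcal/mol; the exo meta path, 23.1 kcal/mol; the endo ortho path, 26.5 kcal/mol; the exo ortho path, 28.6 kcal/mol.

Inside the meta pair, the barrier in electronic energy above the separated molecules at ωB97M-V/def2-TZVP//B3LYP-D3(BJ)/def2-SVP in the gas phase of the exo meta path lies 2.3 kcal/mol above that of the endo meta path. The endo meta path is favoured over the exo meta path, of the paths computed. Going over to the ortho side, the barrier in electronic energy above the separated molecules at ωB97M-V/def2-TZVP//B3LYP-D3(BJ)/def2-SVP in the gas phase of the endo ortho path lies 5.7 kcal/mol above that of the endo meta path. For its exo partner, the barrier in electronic energy above the separated molecules at ωB97M-V/def2-TZVP//B3LYP-D3(BJ)/def2-SVP in the gas phase of the exo ortho path lies 7.8 kcal/mol above that of the endo meta path.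

What do the transition states look like? By bond order is meant the Wiberg bond order in the IAO basis, at B3LYP-D3(BJ)/def2-SVP. We put up 2.10 Å for C1-C4 and 1.94 Å for C3-O8 at the transition state of the endo meta path. On that structure, C1-C4 stands at 44% of its change in bond order, and C3-O8 stands at 37% of its change in bond order. Beside it we write 2.15 Å for C1-C4 and 1.93 Å for C3-O8 at the transition state of the exo meta path. There, C1-C4 stands at 42% of its change in bond order, and C3-O8 stands at 38% of its change in bond order. C1-C4 and C3-O8 are about equally far along at the transition state of the exo meta path.

The ortho structures pair the atoms the other way. We write 2.12 Å for C3-C4 and 1.90 Å for C1-O8 at the transition state of the endo ortho path. There, C3-C4 stands at 43% of its change in bond order, and C1-O8 stands at 47% of its change in bond order. At the transition state of the endo ortho path, C1-O8 and C3-C4 are about equally far along. Under that goes 2.14 Å for C3-C4 and 1.90 Å for C1-O8 at the transition state of the exo ortho path. Here, C3-C4 stands at 42% of its change in bond order, and C1-O8 stands at 46% of its change in bond order. At the transition state of the exo ortho path, C1-O8 and C3-C4 are about equally far along. The transition state is central in all four paths.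

Now we close the ring on the board and list the paths in rising order of the reaction energy in electronic energy between the separate, relaxed molecules of the two sides at ωB97M-V/def2-TZVP//B3LYP-D3(BJ)/def2-SVP in the gas phase: the exo meta path, -34.2 kcal/mol; the endo meta path, -29.8 kcal/mol; the endo ortho path, -24.9 kcal/mol, and the exo ortho path, -24.1 kcal/mol, about the same. Does the reaction energy go along with the barrier here?

Among the four paths, in four of the five pairs that differ in both, the lower barrier in electronic energy above the separated molecules at ωB97M-V/def2-TZVP//B3LYP-D3(BJ)/def2-SVP in the gas phase goes with the lower reaction energy between the separate, relaxed molecules of the two sides, in the other one with the higher; in one further pair the barrier differs though the reaction energy does not.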